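Which groups sit at the reacting atoms of `C[N:2]=[C:3]=[N:1]c1ccoc1.C[C:8](=[O:4])[OH:5]>>C/[N:2]=[C:3](/[NH:1]c1ccoc1)[O:4][C:8](C)=[O:5]`? The carbodiimide `C[N:2]=[C:3]=[N:1]c1ccoc1` has C3 as its central carbon, double-bonded to N1 and to N2. N2 bears a methyl group. N1 bears a furan ring of five atoms, joined through a ring carbon that has no bond to the ring oxygen. The acid `C[C:8](=[O:4])[OH:5]` is acetic acid: C8 bears a methyl group, a double bond to O4 and a single bond to O5, and O5 bears H5.

As drawn, from left to right, this step is an addition of a carboxylic acid to a carbodiimide over a ring of six, giving the O-acylisourea.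

Which bonds change? H5 passes from the acid to the carbodiimide: O5-H5 breaks and N1-H5 forms. C3-O4 forms, joining the carbonyl oxygen of the acid to the central carbon. N1-C3 drops to a single bond. O4-C8 drops to a single bond, and C8-O5 rises to a double bond.

What is new in the product `C/[N:2]=[C:3](/[NH:1]c1ccoc1)[O:4][C:8](C)=[O:5]`? C3 now bears O4 as well as N1 and N2, and O4 carries the acetyl group. N1 now bears the former H5 beside the furan ring.

On geometries from B3LYP-D3(BJ)/def2-SVP throughout: electronic energies in the gas phase, with barriers from the separated molecules.

This step's barrier is 7.2 kcal/mol at B3LYP/def2-SVP and 2.3 kcal/mol at B3LYP-D3(BJ)/def2-SVP: it moves by -4.9 kcal/mol. In its class the 53 steps computed alike have a median move of -4.8 kcal/mol; eight of ten of those steps lie between -5.6 kcal/mol and -4.3 kcal/mol: this step lies inside that span. For a next step computed alike expect the barrier at B3LYP-D3(BJ)/def2-SVP within 0.8 kcal/mol of its barrier at B3LYP/def2-SVP plus the class's median: in the class itself that held for eight of ten or more of the steps. The bare distance between this step's two barriers is 4.9 kcal/mol; after the median is added the sum, 2.4 kcal/mol, stands 0.1 kcal/mol away, within the allowance. This step is one of the 53 steps counted. This step's barrier is better taken from ωB97M-V/def2-TZVP, which on the same geometries gives 8.3 kcal/mol.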